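Question: which bonds does the step `CC(=O)[N-:4]/[N+:8](C)=[N:1]/C.COC[CH:9]=[CH2:5]>>COC[C@@H:9]1[N:4](C(C)=O)[N:8](C)[N:1](C)[CH2:5]1` make and unmake, and where does this step stand within its class between two ways of computing it?

N4 of the azimine `C/[N:1]=[N+:8](\C)[N-:4]C(C)=O` carries an acetyl group and a formal negative charge, N8 carries a methyl group and a formal positive charge, and N1 carries a methyl group. In the alkene `[CH2:5]=[CH:9]COC`, C9 carries a methoxymethyl group and one hydrogen, and C5 is a methylene end with two hydrogens.

The step drawn here, read from left to right, is a 1,3-dipolar cycloaddition of an azimine to an alkene.

The azimine is a chain of three nitrogens, N4, N8 and N1, drawn with a double bond between N1 and N8, and the alkene is drawn with a double bond between C5 and C9. The product `COC[C@H:9]1[CH2:5][N:1](C)[N:8](C)[N:4]1C(C)=O` is a neutral, saturated ring of five atoms: three nitrogens in a row and two carbons. N1-C5 is a new bond, and N4-C9 is another. The ring therefore has the acetyl-bearing N4 joined to the methoxymethyl-bearing C9, and the methyl-bearing N1 joined to the methylene carbon C5. No pair of bonded atoms comes apart in the drawing: N1-N8 drops to a single bond, and C5-C9 drops to a single bond. The formal charges on N4 and N8 are gone in the product, where C9 is a stereocentre of one drawn configuration.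

The energies are electronic, in the gas phase; the two levels differ in how the energy is computed, not in the structures: the geometries are those of B3LYP-D3(BJ)/def2-SVP; by reaction energy is meant the difference between the separate, relaxed molecules of the two sides. From M06-2X/def2-TZVP to ωB97M-V/def2-TZVP this step's reaction energy goes from -52.0 kcal/mol to -53.8 kcal/mol: a shift of -1.8 kcal/mol. For this class (232 counted steps), shifts run from -2.6 kcal/mol to -1.2 kcal/mol in eight cases of ten, with a median of -2.1 kcal/mol; this step is among those counted and lies inside that span. As to a further step of the class, the estimate of the reaction energy at ωB97M-V/def2-TZVP is the value at M06-2X/def2-TZVP less 2.1 kcal/mol, usually to within 0.9 kcal/mol, as far as that span reaches from the median; the margin is on the shift between the two levels alone, not on how accurate either level is. On this step: -52.0 kcal/mol less 2.1 kcal/mol gives -54.1 kcal/mol, against -53.8 kcal/mol at ωB97M-V/def2-TZVP; the difference, 0.3 kcal/mol, is inside the margin.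

How often such an estimate holds was counted on some computed cases of the class; for further cases it may hold less often.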